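A: The forecaster saw the drawn reaction, the list of bonds that change, the level and the medium. What it could not see was any number from the calculation, whether an energy, a distance or a bond order. The step as drawn is `CN(C)C(=O)[C:4]1=[CH:11][C@H:8]2[CH:7]=[CH:9][C@@H:6]1[CH2:3][CH2:5]2>>CN(C)C(=O)[c:4]1[cH:11][cH:8][cH:7][cH:9][cH:6]1.[CH2:3]=[CH2:5]`

B: What kind of step is that?

A: As drawn, from left to right, this step is a retro-Diels-Alder loss of an alkene from a bicyclooctadiene to an arene.

B: Walk me through the atoms.

A: The six-membered ring runs C4, C11, C8, C7, C9, C6. C4 bears the dimethylamide group and is double-bonded to C11, and C7 and C9 share the other double bond. A bridge of two methylene carbons links the ring at two points: C3 is bonded to C6, and C5 is bonded to C8.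

B: And what has to go?

A: Two bonds break, C8-C5 and C6-C3. C3-C5 rises to a double bond. The bridge leaves as `C=C`, and the ring remains in `CN(C)C(=O)c1ccccc1`.

B: What did the forecaster make of that?

A: The forecaster reasoned that reaching an arene would release a great deal of energy. It concluded that the saddle point should come early. It expected the two breaking bonds to be only moderately stretched there.

B: Would the two bonds differ?

A: The forecaster thought that the dimethylamide group on C4 would help the pi system developing on that side. It expected C6-C3 to stretch slightly beyond C8-C5.

B: And the height of the climb?

A: The forecaster judged that breaking the two bonds would be demanding. It reasoned that forming the arene should lower that cost, and that the amide should lower it a little further. It guessed a figure for the barrier from these considerations.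

B: Now the calculation. Take the two breaking bonds one at a time, with C8-C5 to begin.

A: The optimised path opens with a C8-C5 distance of 1.58 Å at the reactant end of the path and comes to a C8-C5 distance of 2.13 Å at the transition state. The forecast of 2.14 Å for C8-C5 came out 0.01 Å too long, which counts as a hit.

B: The other one?

A: For the other breaking bond, the path shows a C6-C3 distance of 1.57 Å at the reactant end of the path, then a C6-C3 distance of 2.07 Å at the transition state. The forecast of 2.18 Å for C6-C3 came out 0.11 Å too long, which counts as a hit. But the guess that C6-C3 would stretch slightly beyond C8-C5 does not hold: C8-C5 is the longer of the two at the transition state.

B: What about the bonding at that point?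

A: The bond orders are of Wiberg's kind, in the IAO basis and the charges are IAO charges, at B3LYP-D3(BJ)/def2-SVP. Here the two breaking bonds stand at a C8-C5 bond order of 0.46 at the transition state and a C6-C3 bond order of 0.49. C8-C5 has covered 52% of the way to its product bond order, and C6-C3 has covered 49% of the way to its product bond order. The two breaking bonds have made 50% of their change in bond order on average.

B: Where on the path does that put the saddle point?

A: The blind forecast that the transition state would be early does not hold: the transition state is central. At the transition state, C8-C5 and C6-C3 are about equally far along, with a synchronicity of 0.97 at the transition state. The path runs in one stage.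

B: What do the ring bonds show at that saddle point?

A: Around the ring the calculation has a C8-C11 bond order of 1.22 at the transition state, a C8-C7 bond order of 1.21 and a C4-C6 bond order of 1.17. Beside them stand a C6-C9 bond order of 1.20, a C11-C4 bond order of 1.59 and a C9-C7 bond order of 1.67. The departing bridge carries a C3-C5 bond order of 1.43.

B: And the charges on the atoms of the two breaking bonds?

A: At the bridge, C3 goes from a charge of -0.23 e on C3 at the reactant end of the path to a charge of -0.27 e on C3 at the transition state. Its partner C5 goes from a charge of -0.23 e on C5 at the reactant end of the path to a charge of -0.27 e on C5 at the transition state. On the ring side, C8 shows a charge of -0.11 e on C8 at the reactant end of the path and a charge of -0.11 e on C8 at the transition state. For C6 the pair is a charge of -0.11 e on C6 at the reactant end of the path and a charge of -0.10 e on C6 at the transition state.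

B: That leaves the energy. How do the two ends compare, and how high is the climb?

A: Energies are given in electronic energy at ωB97M-V/def2-TZVP//B3LYP-D3(BJ)/def2-SVP in the gas phase, unless something else is named, and a barrier is counted from the minimum at the reactant end of the path. The step as a whole comes to a reaction energy of -0.5 kcal/mol in electronic energy between the minima at the two ends of the path at ωB97M-V/def2-TZVP//B3LYP-D3(BJ)/def2-SVP in the gas phase. At this level and between these minima, the result falls short of the large release of energy that the forecaster expected. For the saddle point the calculation places a barrier of 34.4 kcal/mol in electronic energy above the minimum at the reactant end of the path at ωB97M-V/def2-TZVP//B3LYP-D3(BJ)/def2-SVP in the gas phase. The blind forecast of 33.0 kcal/mol for the barrier in electronic energy above the minimum at the reactant end of the path at ωB97M-V/def2-TZVP//B3LYP-D3(BJ)/def2-SVP in the gas phase came out 1.4 kcal/mol too low, which counts as a hit.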